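The reaction as drawn is `c1(c(ccc(C)c1)C)NC(=O)/[CH:1]=[CH:2]/c1c(=O)c2c(cc(OC)cc2)oc1.[cH:5]1[cH:8][cH:6]o[cH:9]1>>c1c(cc2c(c(c(co2)[C@@H:2]2[C@H:6]3[CH:8]=[CH:5][C@@H:9]([C@H:1]2C(Nc2c(C)ccc(C)c2)=O)O3)=O)c1)OC`. In the substrate, C1 and C2 are the two carbons of an alkene. C1 bears the amide carbonyl, and C2 bears a fused ring system that holds a ring ketone and a methoxy group. In the furan, C6 and C9 are the two ring carbons bonded to oxygen, and C8 and C5 lie between them.

What changes between the two sides? C2-C6 and C1-C9 form. C2-C1 falls to a single bond, C6-C8 and C5-C9 drop to single bonds, and C8-C5 rises to a double bond. In the product, the oxygen bridges C6 and C9. The reaction is a Diels-Alder reaction.

What could be foreseen from the drawings? The forecaster saw the structures, the bonds that change, the method and the questions, but no number. The forecaster argued that the furan should be a poor diene because the step would cost it its aromatic stabilisation. It reasoned that nitrogen donation would reduce the pull of the amide carbonyl on C1. The forecaster judged the fused ring on C2 to be a weak, polarisable acceptor because its ketone would be unable to accept charge directly through the alkene. The forecaster concluded that the alkene would be weakly activated. It reasoned that the partners would lose part of their mutual attraction at the saddle point and that this loss should raise the barrier. From these points the forecaster inferred a figure for the barrier.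

The geometry was a separate question. The forecaster reasoned that electron flow from the furan would go mainly into the position beta to the amide carbonyl, and that C2-C6 should run ahead of C1-C9. The forecaster expected the pull of the fused ring at C2 to offset part of this preference. The forecaster concluded that C2-C6 would be the shorter bond at the transition state and that the difference should be moderate.

How large is the barrier? A neural network potential named OrbMol v2 yielded coordinates and energies. The potential approximates ωB97M-V with def2-TZVPD. Energies and geometries both include a correction from a small network taught on similar steps at the potential's target DFT level. Barriers are counted from the complex of both partners, in gas-phase electronic energy. The furan and the substrate meet a barrier that comes to 27.6 kcal/mol. The blind forecast of 25.0 kcal/mol for the barrier came out 2.6 kcal/mol too low. A single conformer and arrangement of the partners was followed, and a lower one is not ruled out.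

How do the two sides compare in energy? This step carries a reaction energy of -10.4 kcal/mol, between the path's two minima.

Now to the bonds at the transition state. The charges and the Wiberg bond orders come from GFN2-xTB. The two new bonds show a bond order of 0.37 for C2-C6 at the transition state and a bond order of 0.38 for C1-C9. The alkene bond of the substrate has a bond order of 1.40 for C2-C1. The furan ring has a bond order of 1.30 for C6-C8, a bond order of 1.56 for C8-C5 and a bond order of 1.29 for C5-C9.

What are the lengths of the new bonds? The product holds C2-C6 at 1.56 Å at the path's product end and C1-C9 at 1.55 Å at the product end. The optimised transition state has C2-C6 measuring 2.10 Å. The guess of 2.10 Å for C2-C6 was right to the printed digit.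

The other new bond stands beside it. C2-C6 at the saddle point, 2.10 Å, and C1-C9, 2.09 Å, are about the same. The blind forecast of 2.34 Å for C1-C9 at the saddle lay 0.25 Å too long. The carbonyl group on the alkene lies under the diene (endo), and the other approach is not told here.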